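In `CCC[C:3]1=[C:9](OC)[CH2:7][O:2][C:8](=O)[CH2:4]1>>CCC[C:3]([C:9](OC)=[CH2:7])=[CH2:4].O=[C:8]=[O:2]`, a propyl group sits on C3 and a methoxy group on C9, the two carbons of the ring's carbon-carbon double bond. The reactant is a six-membered cyclic ester. Next to C9 stands the methylene carbon C7, which carries the ring oxygen O2; next to C3 stands the methylene carbon C4, which is joined to the carbonyl carbon C8. Besides C4, the carbon C8 bears O2 and the carbonyl oxygen. Each methylene carbon carries two hydrogens and no further group. Two bonds break in the reaction, C4-C8 and C7-O2, and the ring opens at both of them. C8 leaves with its two oxygens as carbon dioxide, in which O2-C8 rises to a double bond. In the four-carbon chain that stays behind, C4-C3 and C9-C7 each rise to a double bond and C3-C9 drops to a single bond; C4 and C7 are now the methylene ends of an open-chain diene.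

45 reactions that we have computed ourselves make up a card (a summary in numbers, counted over reactions of one class) of this reaction's class: each is, as drawn, a retro-hetero-Diels-Alder loss of carbon dioxide from a 3,6-dihydro-2-pyranone to a diene; these reactions all start from a 3,6-dihydro-2-pyranone with groups at positions 4 and 5, neither of them an aryl or hetaryl group; each holds 9 to 12 non-hydrogen atoms in all. The level is ωB97M-V/def2-TZVP//B3LYP-D3(BJ)/def2-SVP in the gas phase, the energies are electronic, and a barrier counts from the minimum at the reactant end of the path. Half of the card's barriers lie under 45.3 kcal/mol, half over it; the middle eight tenths reach from 36.4 kcal/mol to 50.5 kcal/mol. Estimating each member by the median of all the others gives a mean absolute error of 3.3 kcal/mol, and 58% of the members come out within two kcal/mol. For this reaction the estimate, the median of the other members, is 45.4 kcal/mol. This reaction's calculated barrier is 42.4 kcal/mol. Held against the range that eight in ten of the card's barriers fill, this barrier lies inside it. At 3.0 kcal/mol too high, the estimate's miss is about as large as the card's mean error of 3.3 kcal/mol. At the saddle point, in eight of ten of the card's reactions C4-C8 measures between 1.69 Å and 1.80 Å; the card's estimate is 1.75 Å, the calculated length 1.70 Å; in eight of ten of the card's reactions C7-O2 measures between 2.14 Å and 2.22 Å; the card's estimate is 2.19 Å, the calculated length 2.18 Å.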